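Start with the ammonium salt as drawn, `CC(C)[N+:8](C)(C)[CH3:7]`. Nitrogen N8 carries a formal positive charge and four carbon groups: one isopropyl group and three methyl groups, one of which is the labelled carbon C7. The other partner, `[OH-:4]`, is hydroxide, with a formal negative charge on O4. C7 has three hydrogens and a single link to anything heavier, its bond to N8. The whole change is written `[OH-:4].CC(C)[N+:8](C)(C)[CH3:7]>>[OH:4][CH3:7].CC(C)[N:8](C)C`. One bond forms, O4-C7, and one breaks, C7-N8. On the right stand methanol, `CO`, and a neutral amine, `CC(C)[N:8](C)C`, which keeps the isopropyl group and two methyl groups on N8. Neither product carries a formal charge.

The step drawn here, read from left to right, is a bimolecular nucleophilic substitution at an onium salt by an anion.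

The forecaster reasoned that an anion and a cation went in and two neutral molecules came out, and it judged that the new oxygen-carbon bond would be stronger than the broken carbon-nitrogen bond. The forecaster expected a release of energy on going from the complex to the products. The forecaster thought that hydroxide was a potent attacker. The forecaster reasoned that the ions already touched in the complex and would give up part of their attraction on the way to the saddle point. The forecaster argued that the small methyl group and the loss of charge at the transition state should keep the barrier down, but it was mistaken about the loss of charge, which in a polar solvent costs solvation and tends to raise a barrier.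

How high is the climb from the complex to the saddle point? What follows is electronic energy at ωB97M-V/def2-TZVP on geometries from B3LYP-D3(BJ)/ma-def2-SVP (with p functions on hydrogen) in a conductor-like polarizable continuum model of acetonitrile, with each barrier counted from the complex of the two partners, wherever nothing else is named; the geometries were optimised in that medium too. For the step as drawn, the calculation arrives at a barrier that comes to 25.1 kcal/mol above the complex of the two partners, in electronic energy at ωB97M-V/def2-TZVP//B3LYP-D3(BJ)/ma-def2-SVP (with p functions on hydrogen) in a conductor-like polarizable continuum model of acetonitrile. The blind forecast of 15.0 kcal/mol for the barrier in electronic energy above the complex of the two partners at ωB97M-V/def2-TZVP//B3LYP-D3(BJ)/ma-def2-SVP (with p functions on hydrogen) in a conductor-like polarizable continuum model of acetonitrile was 10.1 kcal/mol too low.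

What becomes of that figure once the molecules are allowed to vibrate? Same saddle point, same complex, other kinds of energy. With zero-point energy the calculation reaches a barrier that comes to 23.4 kcal/mol above the complex of the two partners, in electronic energy with zero-point energy at ωB97M-V/def2-TZVP//B3LYP-D3(BJ)/ma-def2-SVP (with p functions on hydrogen) in a conductor-like polarizable continuum model of acetonitrile. Enthalpy yields a barrier that comes to 23.2 kcal/mol above the complex of the two partners, in enthalpy at ωB97M-V/def2-TZVP//B3LYP-D3(BJ)/ma-def2-SVP (with p functions on hydrogen) in a conductor-like polarizable continuum model of acetonitrile. The next figures are the ones that go into a rate. Harmonic free energy comes out as a barrier that comes to 23.7 kcal/mol above the complex of the two partners, in free energy (harmonic, 1 atm) at ωB97M-V/def2-TZVP//B3LYP-D3(BJ)/ma-def2-SVP (with p functions on hydrogen) in a conductor-like polarizable continuum model of acetonitrile. With the low modes treated after Grimme, the step shows a barrier that comes to 23.5 kcal/mol above the complex of the two partners, in free energy (low modes after Grimme, 1 atm) at ωB97M-V/def2-TZVP//B3LYP-D3(BJ)/ma-def2-SVP (with p functions on hydrogen) in a conductor-like polarizable continuum model of acetonitrile. Switching the standard state, the harmonic treatment returns a barrier that comes to 23.7 kcal/mol above the complex of the two partners, in free energy (harmonic, 1 M) at ωB97M-V/def2-TZVP//B3LYP-D3(BJ)/ma-def2-SVP (with p functions on hydrogen) in a conductor-like polarizable continuum model of acetonitrile, and the low-mode treatment returns a barrier that comes to 23.5 kcal/mol above the complex of the two partners, in free energy (low modes after Grimme, 1 M) at ωB97M-V/def2-TZVP//B3LYP-D3(BJ)/ma-def2-SVP (with p functions on hydrogen) in a conductor-like polarizable continuum model of acetonitrile.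

Now keep the structures and change the method. The barrier in electronic energy above the complex of the two partners in a conductor-like polarizable continuum model of acetonitrile, always with the saddle point and the minima on both sides as optimised at B3LYP-D3(BJ)/ma-def2-SVP (with p functions on hydrogen), comes to 23.6 kcal/mol at B3LYP-D3(BJ)/ma-def2-SVP (with p functions on hydrogen), 20.8 kcal/mol at B3LYP-D3(BJ)/def2-TZVP, 22.7 kcal/mol at PBE0-D3(BJ)/def2-TZVP and 25.1 kcal/mol at ωB97M-V/def2-TZVP.

All of this concerned the climb, and what remains is the far side of the saddle point, where methanol and the amine lie. The same two minima give a reaction energy of -13.5 kcal/mol between the minima at the two ends of the path, in electronic energy at B3LYP-D3(BJ)/ma-def2-SVP (with p functions on hydrogen) in a conductor-like polarizable continuum model of acetonitrile. The path ends with a reaction energy of -17.8 kcal/mol between the minima at the two ends of the path, in electronic energy at ωB97M-V/def2-TZVP//B3LYP-D3(BJ)/ma-def2-SVP (with p functions on hydrogen) in a conductor-like polarizable continuum model of acetonitrile. The blind forecast of -32.0 kcal/mol for the reaction energy in electronic energy between the minima at the two ends of the path at ωB97M-V/def2-TZVP//B3LYP-D3(BJ)/ma-def2-SVP (with p functions on hydrogen) in a conductor-like polarizable continuum model of acetonitrile was 14.2 kcal/mol too low.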